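`C/[N:3]=[N+:9](\C)[N-:4]c1ccccc1.CS[C:8]#[CH:5]`

The ring in which the bonds change has five atoms: N3, N9 and N4 from one reactant, C5 and C8 from the other. Nobody need take that on trust; the reaction as drawn shows it: `C/[N:3]=[N+:9](\C)[N-:4]c1ccccc1.CS[C:8]#[CH:5]>>CS[C:8]1=[CH:5][N:4](c2ccccc2)[N:9](C)[N:3]1C`.

As drawn, from left to right, this step is a 1,3-dipolar cycloaddition of an azimine to an alkyne.

Check the reactants one at a time. In `C/[N:3]=[N+:9](\C)[N-:4]c1ccccc1` three nitrogens stand in a chain. N3 carries a methyl group and a double bond to N9. N9, the middle atom, carries the second methyl group and the formal positive charge. N4 carries the phenyl group and the formal negative charge, and it is joined to N9 by a single bond. In `CS[C:8]#[CH:5]` C8 carries the methylthio group and C5 carries the hydrogen, with a triple bond between the two carbons. Now the product `CS[C:8]1=[CH:5][N:4](c2ccccc2)[N:9](C)[N:3]1C`, read the same way. N3 is bonded to C8 and N4 to C5, so two bonds form, N3-C8 and N4-C5, and the three nitrogens and two carbons close a ring of five atoms. Drawn there, N3-N9 drops to a single bond, and C8-C5 stands as a double bond. The methyl groups, the phenyl group and the methylthio group stay on the atoms that carried them.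

The drawing ends there; the rest has to come from the calculation. The level is B3LYP-D3(BJ)/def2-SVP in the gas phase and the energies are given in electronic energy, unless something else is named; a barrier is counted from the complex of the two partners. The charges are IAO charges and the bond orders are of Wiberg's kind, in the IAO basis.

Where, then, does the transition state lie? The transition state comes at 40% of the stretch of the path in which the bonds change. Take the atom pairs N3, C8 and N4, C5: at 40% of the stretch of the path in which the bonds change the electronic energy at B3LYP-D3(BJ)/def2-SVP in the gas phase is 22.2 kcal/mol above the complex of the two partners, with N3-C8 at 2.13 Å (bond order 0.35), N4-C5 at 2.14 Å (0.34). Which of the two new bonds has come further? N3-C8 and N4-C5 are about equally far along at the transition state. And how far have the bond changes come at that point? Judged by how far the bond changes have come, the transition state is early.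

How high is the climb, and what does a second level make of it? For the climb there is a 22.2 kcal/mol barrier in electronic energy above the complex of the two partners at B3LYP-D3(BJ)/def2-SVP in the gas phase, set beside a 23.5 kcal/mol barrier in electronic energy above the complex of the two partners at ωB97M-V/def2-TZVP//B3LYP-D3(BJ)/def2-SVP in the gas phase.

Do the two new bonds change one after the other, or at once? Along the path N4-C5 and N3-C8 change together. Is that claim good for each bond on its own count? N3-C8 reaches half of its change at 53% of the stretch of the path in which the bonds change, and N4-C5 reaches half of its change at 53% of that stretch. The path has a single stage.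

How short are N3-C8 and N4-C5 near the close of the stretch? At 98% of the stretch of the path in which the bonds change the electronic energy at B3LYP-D3(BJ)/def2-SVP in the gas phase is 27.7 kcal/mol below the complex of the two partners, with N3-C8 at 1.47 Å (bond order 1.03), N4-C5 at 1.52 Å (0.95). At 98% of that stretch the path is not yet at its end: the energy there lies 12.5 kcal/mol above the minimum at the product end of the path. The calculation gives a -40.2 kcal/mol reaction energy in electronic energy between the minima at the two ends of the path at B3LYP-D3(BJ)/def2-SVP in the gas phase.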